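The bonds to be made are those between the labelled atoms of `O=C(C(F)(F)F)[C:7]#[N+:3][S-:5].CCN(C)[C:4]#[N:9]>>CCN(C)[c:4]1[s:5][n:3][c:7](C(=O)C(F)(F)F)[n:9]1`: C7-N9 and S5-C4. No bond breaks outright. The step drawn here, read from left to right, is a 1,3-dipolar cycloaddition of a nitrile sulfide to a nitrile.

What are you looking at on the left? The first molecule is the nitrile sulfide, and its reacting part is a chain of three atoms: C7, N3 and S5. C7 is joined to N3 by a triple bond, and S5 is bonded to N3. N3 carries the formal positive charge, S5 the formal negative charge. What sits on C7? A carbonyl carbon, and that carbonyl carbon bears a trifluoromethyl group, so a trifluoroacetyl group stands directly on a reacting atom.

And the second molecule? That is the nitrile. C4 is joined to N9 by a triple bond, and N9 has no other neighbour. On C4 stands an amino nitrogen that carries one ethyl group and one methyl group.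

Now pair the atoms. Which atom goes to which? C7, at one end of the chain, takes N9, and S5, at the other end, takes C4. You can read this straight from the labels on the right-hand side.

What becomes of the two triple bonds? C7-N3 and N9-C4 both remain as links between the same atoms. Each is drawn as a triple bond on the left and as a ring bond on the right.

Now walk round the product: C4, S5, N3, C7, N9, and back to C4. That is a ring of five atoms, with one sulfur, two nitrogens and two carbons. S5 is still bonded to N3. The formal charges of the left-hand side are gone, and the product is drawn neutral.

Where have the groups ended up? Each one stays on its own carbon. The trifluoroacetyl group remains on C7, which now has N3 and N9 as ring neighbours. The amino group remains on C4, which now has S5 and N9 as ring neighbours. Every atom of the two molecules is found again in the product.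

Energies are electronic, at B3LYP-D3(BJ)/def2-SVP in the gas phase, counted from the complex of the two partners; how far a bond has come means the share made of its change in Wiberg bond order between the path's two ends. 12.2 kcal/mol is the barrier, -51.5 kcal/mol the reaction energy. The saddle point has C7-N9 at 1.92 Å (bond order 0.38) and S5-C4 at 3.18 Å (bond order 0.09). There the two forming bonds have come 19% of their way on the mean; in its class, 55 steps computed alike, the median is 20% and eight of ten lie between 17% and 22%: this step lies inside that span. Cut in two at their median reaction energy, -51.7 kcal/mol, these steps part so: the more downhill half has its saddle points at a median of 18%, the other half at 21%: in this class the bonds have come less far at the saddle points of the more downhill steps; this step is of the less downhill half. Beside two other classes computed alike, from the most downhill on, each with its median reaction energy and the median of how far the bonds have come at its saddle points: this step's own class, 55 steps: -51.7 kcal/mol, 20%; 251 steps of the kind a [2+2] cycloaddition of two ketenes to a 4-alkylidene beta-lactone (the diketene type): -30.7 kcal/mol, 33%; 54 steps of the kind a loss of dinitrogen from a diazirine to a carbene: +2.2 kcal/mol, 37%. On a next step of this step's class allow for 3 points to either side of the class's median: eight of ten or more of its steps lie within that; less far the more downhill that next step is. For steps of this kind the more reliable ωB97M-V/def2-TZVP puts the reaction energy about 8 kcal/mol lower than B3LYP-D3(BJ)/def2-SVP does, which would make it about -60 kcal/mol for this step. At ωB97M-V/def2-TZVP the median reaction energy for this step's class would be about -60 kcal/mol in place of -51.7 kcal/mol. At ωB97M-V/def2-TZVP the median reaction energy for the loss of dinitrogen from a diazirine to a carbene would be about -3 kcal/mol in place of +2.2 kcal/mol, so over half of the steps counted for it are downhill, not uphill.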